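The bonds to be made and broken in `C[C:5]#[N+:4][N-:8]/[C:1](C)=[C:2](/C(=O)C(F)(F)F)[CH3:7]>>C/[CH:5]=[N:4]/[N:8]=[C:1](/C)[C:2](C(=O)C(F)(F)F)=[CH2:7]` are H7-C5, which forms, and H7-C7, which breaks. As drawn, from left to right, this step is a [1,6] shift of hydrogen from a methyl group, cis to the dipole on the far carbon of the vinyl group, to the nitrile carbon of an N-vinyl nitrile imine, giving an azine. This shift is one of two rival steps of this nitrile imine, and this calculation does not show it to beat the other, ring closure to a 4H-pyrazole.

An open chain links the two carbons that exchange H7, running C7, C2, C1, N8, N4, C5. In the reactant, N4 carries a positive formal charge and N8 a negative one. N4 is triply bonded to C5, which bears a methyl group and no hydrogen. N8 is singly bonded to C1, which bears a methyl group and is double-bonded to C2. C2 carries the trifluoroacetyl group and C7, a methyl carbon with three hydrogens, H7 among them.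

In the product, C5 bears the former H7 beside its methyl group, and N4-C5 is drawn as a double bond. C1-N8 rises to a double bond and C2-C1 drops to a single bond. C7-C2 rises to a double bond, and C7 is now a methylene end with two hydrogens. The formal charges on N4 and N8 are gone.

On geometries from B3LYP-D3(BJ)/def2-SVP throughout: electronic energies in the gas phase, with barriers from the reactant at its lowest located minimum. This step's barrier is 22.5 kcal/mol at B3LYP/def2-SVP and 21.2 kcal/mol at B3LYP-D3(BJ)/def2-SVP: it moves by -1.3 kcal/mol. In its class, 99 steps computed alike, the same change comes to -2.5 kcal/mol in the median and to between -3.3 kcal/mol and -0.9 kcal/mol in eight of ten: this step lies inside that span. For a next step of this class computed alike, add the class's median to its barrier at B3LYP/def2-SVP and allow 1.6 kcal/mol either way for the barrier at B3LYP-D3(BJ)/def2-SVP: for eight of ten or more of the counted steps the allowance was enough. Left as they are, this step's two barriers are 1.3 kcal/mol apart; the median puts the sum at 20.0 kcal/mol, a distance of 1.2 kcal/mol: within the allowance. This step does not belong to the 99 steps counted.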